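`CC/[C:2](=[CH:3]/[CH:7]=[N:8]/C)[O:4][SiH:5](C)C`

A dimethylsilyl group, its silicon Si5 also bearing one hydrogen, sits on O4 in the reaction `CC/[C:2](=[CH:3]/[CH:7]=[N:8]/C)[O:4][SiH:5](C)C>>CC[C:2](/[CH:3]=[CH:7]\[N:8](C)[SiH:5](C)C)=[O:4]`. O4 is attached to C2, which bears an ethyl group and is double-bonded to C3. C3 carries one hydrogen and is joined to C7, and C7, also with one hydrogen, is double-bonded to N8, which bears a methyl group. As drawn, from left to right, this step is a 1,5-shift of a silyl group from oxygen to nitrogen. The open chain O4, C2, C3, C7, N8 has the oxygen at one end and the nitrogen at the other. The N8-Si5 bond forms and the O4-Si5 bond breaks. In the same step, C2-O4 rises to a double bond, C3-C2 drops to a single bond, C7-C3 rises to a double bond, and N8-C7 drops to a single bond. The product `CC[C:2](=[O:4])/[CH:3]=[CH:7]\[N:8](C)[SiH:5](C)C` is an ethyl ketone at C2, with N8 now bearing silicon, methyl and C7, and with C2 and N8 cis across the new double bond. The geometries come from B3LYP-D3(BJ)/def2-SVP; the barriers, electronic energies in the gas phase, count from the reactant at its lowest located minimum. 3.8 kcal/mol at M06-2X/def2-TZVP, 3.0 kcal/mol at ωB97M-V/def2-TZVP: this step's barrier moves by -0.8 kcal/mol between the two. For that change the class's median is -1.2 kcal/mol over 64 steps computed alike; eight of ten lie between -1.8 kcal/mol and -0.7 kcal/mol; this step lies inside that span. For a next step of this class computed alike, add the class's median to its barrier at M06-2X/def2-TZVP and allow 0.6 kcal/mol either way for the barrier at ωB97M-V/def2-TZVP: eight of ten or more of the counted steps lay inside. If nothing is added, this step's barrier at M06-2X/def2-TZVP is 0.8 kcal/mol off the one at ωB97M-V/def2-TZVP; once the median is added the distance is 0.4 kcal/mol (the sum: 2.6 kcal/mol): within the allowance. This step is itself among the 64 steps counted.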